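`CO[C:3]1=[CH:7][CH:2]=[CH:6]C1.O=C[C:1](F)=[CH2:9]`

Notes to self on the ring of atoms where the bonds change: C3, C7, C2, C6, C1 and C9. At the saddle point these six reacting atoms close a ring; the approach is exo and the fluoroacrolein partner is s-cis.

The diene is `CO[C:3]1=[CH:7][CH:2]=[CH:6]C1`, with the methoxy group on C3. The alkene partner is `O=C[C:1](F)=[CH2:9]`, with fluorine and the formyl group both on C1 and a plain methylene end at C9. Reading off the drawn structures: C3-C9 forms and C6-C1 forms. C3-C7 drops to a single bond, C2-C6 drops to a single bond, and C9-C1 drops to a single bond. C7-C2 rises to a double bond. The product is the bicycle `CO[C@]12C=C[C@H](C1)[C@](F)(C=O)C2`, with the methoxy group at a bridgehead.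

Convention for everything below: barriers are counted from the separated molecules; unless something else is named they are given in electronic energy, in the gas phase, at B3LYP-D3(BJ)/def2-SVP. All stationary points were optimised there; any other level named below is a single point on those structures.

How high is the barrier at the geometry's own level, and what does the step give back? The saddle point stands at a 6.6 kcal/mol barrier in electronic energy above the separated molecules at B3LYP-D3(BJ)/def2-SVP in the gas phase. For the whole step the calculation finds a reaction energy of -25.2 kcal/mol in electronic energy between the separate, relaxed molecules of the two sides at B3LYP-D3(BJ)/def2-SVP in the gas phase.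

What is left when the dispersion term is taken away? Then I get a 16.2 kcal/mol barrier in electronic energy above the separated molecules at B3LYP/def2-SVP//B3LYP-D3(BJ)/def2-SVP in the gas phase, along with a reaction energy of -16.4 kcal/mol in electronic energy between the separate, relaxed molecules of the two sides at B3LYP/def2-SVP//B3LYP-D3(BJ)/def2-SVP in the gas phase. As a shift: at B3LYP-D3(BJ)/def2-SVP, in electronic energy, the D3(BJ) dispersion term lowers the barrier, counted from the separated molecules, by 9.6 kcal/mol.

Next level by name. The single points yield a 3.7 kcal/mol barrier in electronic energy above the separated molecules at PBE0-D3(BJ)/def2-SVP//B3LYP-D3(BJ)/def2-SVP in the gas phase, with a reaction energy of -34.4 kcal/mol in electronic energy between the separate, relaxed molecules of the two sides at PBE0-D3(BJ)/def2-SVP//B3LYP-D3(BJ)/def2-SVP in the gas phase. Against the geometry's own level, going from B3LYP-D3(BJ)/def2-SVP to PBE0-D3(BJ)/def2-SVP//B3LYP-D3(BJ)/def2-SVP, in electronic energy in the gas phase, lowers the barrier, counted from the separated molecules, by 2.9 kcal/mol.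

The remaining level. Here the computed values are a 10.8 kcal/mol barrier in electronic energy above the separated molecules at ωB97X-D/def2-SVP//B3LYP-D3(BJ)/def2-SVP in the gas phase and a reaction energy of -31.6 kcal/mol in electronic energy between the separate, relaxed molecules of the two sides at ωB97X-D/def2-SVP//B3LYP-D3(BJ)/def2-SVP in the gas phase. Against the geometry's own level, going from B3LYP-D3(BJ)/def2-SVP to ωB97X-D/def2-SVP//B3LYP-D3(BJ)/def2-SVP, in electronic energy in the gas phase, raises the barrier, counted from the separated molecules, by 4.1 kcal/mol.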